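Notes to self, one cycloaddition step. The forecaster could see the structures, the bonds that change, the level, the medium and the question asked. It could see no number from the calculation. The reaction as drawn: `[CH2:9]=[NH+:6][CH2-:3].CC(C)(C)OC[C:8]#[CH:5]>>CC(C)(C)OC[C:8]1=[CH:5][CH2:9][NH:6][CH2:3]1`. As drawn, from left to right, this step is a 1,3-dipolar cycloaddition of an azomethine ylide to an alkyne. Partner A is `[CH2:9]=[NH+:6][CH2-:3]`, which bears C3, N6 and C9, and partner B is `[CH:5]#[C:8]COC(C)(C)C`, which bears C5 and C8.

Reading the drawing first. N6 stands between the carbon ends C9 and C3 of partner A. In partner B, C5 is the terminal alkyne carbon, and C8 carries the methylene that leads to the ether oxygen. C9-C5 forms and C3-C8 forms, so a ring of five atoms closes. C5-C8 is drawn triple in partner B and double in the product, and C9-N6 is drawn double in partner A and single in the product.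

The forecaster reasoned that partner A has no stabilising group on either end, so it thought the ylide would be soft and reactive. It judged the alkyne to be essentially unactivated. It expected a strongly exothermic step because pi bonds turn into sigma bonds and a ring forms. It expected the transition state to be early, with long forming bonds. The forecaster guessed a single figure for the barrier above the complex from that pairing of a reactive ylide and a plain alkyne. The forecaster reasoned that the unsymmetric alkyne would make the two forming bonds differ. It expected C5 to be open and to carry the larger orbital coefficient, so bonding there should run ahead. It expected the substituted methylene on C8 to slow the approach of C3. The forecaster concluded that C9-C5 would be the shorter distance at the transition state and C3-C8 the longer one, and it guessed a figure for each.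

Now the calculation. How high is the climb? Unless something else is named, barriers are counted from the complex of the two partners and given in electronic energy, in the gas phase, at ωB97M-V/def2-TZVP//B3LYP-D3(BJ)/def2-SVP. The climb comes out as a 3.1 kcal/mol barrier above the complex of the two partners, in electronic energy at ωB97M-V/def2-TZVP//B3LYP-D3(BJ)/def2-SVP in the gas phase. The blind forecast of 11.0 kcal/mol for the barrier in electronic energy above the complex of the two partners at ωB97M-V/def2-TZVP//B3LYP-D3(BJ)/def2-SVP in the gas phase was 7.9 kcal/mol too high. For the step as a whole, the calculation has a reaction energy that comes to -85.2 kcal/mol between the minima at the two ends of the path, in electronic energy at ωB97M-V/def2-TZVP//B3LYP-D3(BJ)/def2-SVP in the gas phase.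

On to the geometry, one new bond at a time. The optimised structures have C9-C5 measuring 1.51 Å at the product end of the path and C9-C5 measuring 2.51 Å at the transition state. The forecast of 2.25 Å for C9-C5 was 0.26 Å too short. The other new bond comes out with C3-C8 measuring 1.52 Å at the product end of the path and C3-C8 measuring 2.55 Å at the transition state. The forecast of 2.40 Å for C3-C8 was 0.15 Å too short, which counts as a hit.

Bond orders and charges next. The bond orders are of Wiberg's kind, in the IAO basis and the charges are IAO charges, at B3LYP-D3(BJ)/def2-SVP. Within the two partners, the saddle structure has C9-N6 with a bond order of 1.37 at the transition state, C5-C8 with a bond order of 2.66 and N6-C3 with a bond order of 1.36. Across the gap between the partners, partner A has given up 0.12 e of charge at the transition state, and partner B has taken up 0.12 e of charge at the transition state. Atom by atom, the ends of partner A carry -0.36 e on C9 at the reactant end of the path and -0.30 e on C9 at the transition state, then -0.37 e on C3 at the reactant end of the path and -0.32 e on C3 at the transition state.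

Last question: how far have the forming bonds come? The path has a single stage, and along the path C9-C5 and C3-C8 change together. The saddle structure has C9-C5 with a bond order of 0.20 at the transition state and C3-C8 with a bond order of 0.18. C9-C5 has covered 17% of the way to its product bond order, and C3-C8 has covered 16% of the way to its product bond order. C9-C5 and C3-C8 are about equally far along at the transition state, with a synchronicity of 0.95 at the transition state. On average the two forming bonds stand at 17% of their change in bond order at the transition state. The blind forecast that the transition state would be early holds: the saddle point is early.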